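`O=[C:5]1[CH2:4]/[C:1](=C\c2ncco2)[O:3]1`

C4-C5 and O3-C1 are the two bonds that have to break in `O=[C:5]1[CH2:4]/[C:1](=C\c2ncco2)[O:3]1>>O=[C:5]=[O:3].C(c1ncco1)=[C:1]=[CH2:4]`. The step drawn here, read from left to right, is a loss of carbon dioxide from a 4-alkylidene beta-lactone to an allene. The reactant is a four-membered ring of C1, O3, C5 and C4. C5 is the carbonyl carbon of that ring: it has a double bond to the oxygen outside the ring and a single bond to O3. C4 is a methylene carbon between C5 and C1. C1 carries O3 in the ring and, outside it, a double bond to a carbon bearing one hydrogen and an oxazole ring. That five-membered ring has one nitrogen and one oxygen, and it is attached through the carbon between those two atoms. Breaking C4-C5 and O3-C1 opens the four-membered ring into two molecules. C5-O3 rises to a double bond, and C5 departs with both oxygens as carbon dioxide. C4-C1 rises to a double bond, so C1 now bears two double bonds and no oxygen, and C4 is the methylene end of the allene.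
The geometries come from B3LYP-D3(BJ)/def2-SVP; the barriers, electronic energies in the gas phase, count from the reactant at its lowest located minimum. From B3LYP/def2-SVP to B3LYP-D3(BJ)/def2-SVP this step's barrier goes from 53.5 kcal/mol to 53.3 kcal/mol: by -0.2 kcal/mol. Among the 60 steps of its class computed alike the median move is -0.8 kcal/mol; between -1.4 kcal/mol and -0.4 kcal/mol lie eight of ten: this step lies over the upper end of that span. Take the barrier at B3LYP/def2-SVP of a next step computed alike and add the median of its class; the barrier at B3LYP-D3(BJ)/def2-SVP should lie within 0.6 kcal/mol of that: eight of ten or more of the counted steps lay inside. Taken as it is, this step's barrier at B3LYP/def2-SVP misses the one at B3LYP-D3(BJ)/def2-SVP by 0.2 kcal/mol; once the median is added the distance is 0.6 kcal/mol (the sum: 52.7 kcal/mol): within the allowance; for this one step adding the median widens the miss; the allowance is the greater distance from the median to an end of the span, so a step past the end nearer the median may still lie within it. The 60 steps counted include this step.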